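The forecaster thought of a sluggish pair on first seeing the structures: a simple diene and an unactivated aldehyde. The step as drawn is `C/[CH:6]=[CH:1]/[CH:4]=[CH:8]/Cl.Fc1ccccc1C[CH:7]=[O:3]>>C[C@H:6]1[CH:1]=[CH:4][C@@H:8](Cl)[C@H:7](Cc2ccccc2F)[O:3]1`. As drawn, from left to right, this step is a hetero-Diels-Alder reaction of a diene with a heterodienophile. Partner A is `C/[CH:6]=[CH:1]/[CH:4]=[CH:8]/Cl`, which bears C1, C4, C6 and C8, and partner B is `[O:3]=[CH:7]Cc1ccccc1F`, which bears O3 and C7.

What can be read off the drawing without any calculation? C6 bears the methyl group, C8 bears the chlorine, and C7 bears the fluorobenzyl group. O3 is the aldehyde oxygen, and C1 and C4 are the inner carbons of the diene. Two bonds form, C8-C7 and C6-O3, and a six-membered ring closes. C4-C1 rises to a double bond. C8-C4 drops to a single bond, C1-C6 drops to a single bond, and C7-O3 drops to a single bond. The path is the exo one, and at the transition state the reacting atoms form a ring of six atoms.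

What has to be known about the barrier? The forecaster reasoned that no Lewis acid and no solvent would help the aldehyde. It expected the barrier to carry the full cost of joining two molecules in the gas phase.

What has to be known about the forming bonds? The forecaster reasoned that C7 would be the electrophilic end of the carbonyl. It expected good amplitude of the diene's highest occupied orbital on C8, and it expected the carbon-carbon bond to run well ahead for that reason. The forecaster thought that oxygen would be a poor partner for the diene terminus at this stage. It expected the carbon-oxygen bond to stay noticeably longer than the carbon-carbon bond.

And the look of the transition state as a whole? The forecaster concluded that one advanced bond and one loose bond would still put it in the middle of the reaction coordinate, a central structure.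

Now the calculation. Is there a saddle point joining the two sides at all? The calculation locates one with a single imaginary frequency of 519i cm-1. Along the path the bonds change in one stage. What moves in that mode? Of the stretching of the two forming bonds in the imaginary mode, C8-C7 makes up 61%, and of the stretching of the two forming bonds in the imaginary mode, C6-O3 makes up 39%.

How long is the forming carbon-carbon bond at this point? The optimised structure has a C8-C7 distance of 2.07 Å at the transition state; the forecast of 2.08 Å for C8-C7 proved 0.01 Å too long, which counts as a hit. The carbon-oxygen bond needs the same check. In this geometry stands a C6-O3 distance of 2.02 Å. The forecast of 2.30 Å for C6-O3 proved 0.28 Å too long. For comparison, the finished bonds show a C8-C7 distance of 1.55 Å at the product end of the path and a C6-O3 distance of 1.43 Å.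

A distance is one measure, and a second one needs a definition: by bond order is meant the Wiberg bond order in the IAO basis, by charge the IAO charge, at B3LYP-D3(BJ)/def2-SVP. The saddle point has C8-C7 with a bond order of 0.45 at the transition state and C6-O3 with a bond order of 0.35. What of the bonds that change order around the ring? Here the calculation has C4-C1 with a bond order of 1.46, C8-C4 with a bond order of 1.37 and C1-C6 with a bond order of 1.40. At the carbonyl stands C7-O3 with a bond order of 1.44. How far has each forming bond come? C8-C7 stands at 47% of its change in bond order, and C6-O3 stands at 37% of its change in bond order. The two forming bonds have made 42% of their change in bond order on average. The blind forecast that the transition state would be central holds: this is a central transition state.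

Charge comes next, and each atom has to be read at both points. The path starts from -0.09 e on C6 at the reactant end of the path and reaches 0.05 e on C6 at the transition state. For the oxygen the two points are -0.38 e on O3 at the reactant end of the path and -0.45 e on O3 at the transition state. How much charge passes between the partners? Partner A has given up 0.21 e of charge at the transition state, and partner B has taken up 0.21 e of charge at the transition state. Which of the two frontier pairings has the narrower gap? The gap from the HOMO of partner A to the LUMO of partner B at B3LYP-D3(BJ)/def2-SVP, 5.3 eV, is smaller than the gap from the HOMO of partner B to the LUMO of partner A at B3LYP-D3(BJ)/def2-SVP, 5.8 eV.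

Then the price of all this has to be asked for: what does it take to bend the partners, and what comes back between them? Energies are given in free energy (harmonic, 1 M) at ωB97M-V/def2-TZVP//B3LYP-D3(BJ)/def2-SVP in the gas phase and a barrier is counted from the separated molecules, unless something else is named. The 27.7 kcal/mol of electronic energy to distort partner A, the 14.0 kcal/mol of electronic energy to distort partner B and the electronic interaction energy of -27.0 kcal/mol between them add up to the barrier of 14.7 kcal/mol in electronic energy above the separated molecules at B3LYP-D3(BJ)/def2-SVP in the gas phase.

What does the whole step deliver once the ring is closed? The calculation arrives at a reaction energy that comes to -12.3 kcal/mol in free energy (harmonic, 1 M) between the separate, relaxed molecules of the two sides at ωB97M-V/def2-TZVP//B3LYP-D3(BJ)/def2-SVP in the gas phase.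

Last comes the height of the barrier, asked of several methods on the same geometries. On the geometries optimised at B3LYP-D3(BJ)/def2-SVP, the saddle point's and those of the minima on both sides, the barrier in free energy (harmonic, 1 M) above the separated molecules in the gas phase comes to 29.4 kcal/mol at B3LYP-D3(BJ)/def2-SVP, 34.7 kcal/mol at B3LYP-D3(BJ)/def2-TZVP, 28.1 kcal/mol at PBE0-D3(BJ)/def2-SVP, 38.3 kcal/mol at ωB97X-D/def2-TZVP and 35.8 kcal/mol at ωB97M-V/def2-TZVP. The blind forecast of 31.0 kcal/mol for the barrier in free energy (harmonic, 1 M) above the separated molecules at ωB97M-V/def2-TZVP//B3LYP-D3(BJ)/def2-SVP in the gas phase proved 4.8 kcal/mol too low.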